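The two reacting centres of this case carry their substituents directly, and the reaction as drawn shows them: `C/[N+:3]([O-:6])=[CH:2]/c1ccc(F)cc1.COC[C:7]#[CH:9]>>COC[C:7]1=[CH:9][O:6][N:3](C)[C@@H:2]1c1ccc(F)cc1`. On the left, C2 bears a para-fluorophenyl ring and one hydrogen and is double-bonded to N3. N3 carries the formal positive charge, a methyl group and O6, which carries the formal negative charge. In the alkyne partner, C7 bears the methoxymethyl group, and C9 is the terminal carbon with its hydrogen.

The product links these ends. C2-C7 forms, and O6-C9 closes a five-membered ring. C2-N3 drops to a single bond, and C7 and C9 are drawn with a double bond between them. C2 is drawn as a stereocentre, still bearing its fluorophenyl ring.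

As drawn, from left to right, this step is a 1,3-dipolar cycloaddition of a nitrone to an alkyne.

At the saddle point, C2, N3, O6, C9 and C7 form a ring of five atoms. That saddle point and the minima on both sides were optimised at B3LYP-D3(BJ)/def2-SVP. The two other levels discussed here, ωB97X-D/def2-SVP and ωB97X-D/6-311+G(d,p), are single points on those geometries. How high is the barrier at the level of the optimisation? What do the two single points give on the same structures, and how far does each stand from the first value?

For the energies that follow, the setting, unless another is named: electronic energy, B3LYP-D3(BJ)/def2-SVP, the gas phase, with a barrier measured from the separated molecules. The optimisation level itself provides a barrier of 7.8 kcal/mol in electronic energy above the separated molecules at B3LYP-D3(BJ)/def2-SVP in the gas phase. The first single point comes to a barrier of 9.7 kcal/mol in electronic energy above the separated molecules at ωB97X-D/def2-SVP//B3LYP-D3(BJ)/def2-SVP in the gas phase. The second single point comes to a barrier of 13.7 kcal/mol in electronic energy above the separated molecules at ωB97X-D/6-311+G(d,p)//B3LYP-D3(BJ)/def2-SVP in the gas phase.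

Now the reaction energies, taken in the same sequence. The sequence opens with a reaction energy that comes to -47.5 kcal/mol in electronic energy between the separate, relaxed molecules of the two sides at B3LYP-D3(BJ)/def2-SVP in the gas phase. Next stands a reaction energy that comes to -54.0 kcal/mol in electronic energy between the separate, relaxed molecules of the two sides at ωB97X-D/def2-SVP//B3LYP-D3(BJ)/def2-SVP in the gas phase. The sequence closes with a reaction energy that comes to -47.1 kcal/mol in electronic energy between the separate, relaxed molecules of the two sides at ωB97X-D/6-311+G(d,p)//B3LYP-D3(BJ)/def2-SVP in the gas phase.

What separates each single-point barrier from the barrier at the optimisation level? Set against B3LYP-D3(BJ)/def2-SVP, ωB97X-D/def2-SVP//B3LYP-D3(BJ)/def2-SVP raises the barrier, counted from the separated molecules, by 1.9 kcal/mol; both barriers are in electronic energy in the gas phase. For the second single point, set against B3LYP-D3(BJ)/def2-SVP, ωB97X-D/6-311+G(d,p)//B3LYP-D3(BJ)/def2-SVP raises the barrier, counted from the separated molecules, by 5.9 kcal/mol; both barriers are in electronic energy in the gas phase.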